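On seeing the two structures, the forecaster thought of a ring closure in a single event, with the three-atom unit of one molecule adding across the double bond of the other. To fix names: partner A is `C[C:2]#[N+:9][O-:8]`, which bears C2, O8 and N9, and partner B is `[CH2:7]=[C:3](C)C`, which bears C3 and C7. As drawn, C2-C3 forms and O8-C7 forms, and the product `C[C:2]1=[N:9][O:8][CH2:7][C:3]1(C)C` is a ring of five atoms. C3 carries two methyl groups and ends up with four carbon neighbours, while C7 is a plain methylene end.

The forecaster reasoned that the two methyl groups on C3 would push the weight of the filled orbital of the double bond toward C7. It reasoned that C2 should be the electron-seeking end of its molecule, so that the natural pairing would join C2 to C7. The pairing asked about is the other one, and the forecaster argued that this mismatch should cost energy. The forecaster expected a further cost from C2 having to approach a carbon flanked by two methyl groups. It concluded that the barrier should lie above that of the same addition to an alkene without substituents.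

The forecaster assumed that the same two effects would make the two new bonds unequal at the top of the climb. The bond to the carbon with the methyl groups, C2-C3, was expected to stay long, while O8-C7 was expected to be closer to its final length. The forecaster judged that the reaction should release a good deal of energy, and that both new bonds would still be stretched at the top. From this it inferred that the transition state would come early on the path.

Now to what the calculation gives, starting with the geometry. The path runs in one stage, and the reacting atoms form a ring of five atoms at the saddle point, which shows a single imaginary frequency of 443i cm-1. The carbon-carbon contact comes out as C2-C3 measuring 2.23 Å at the transition state, against C2-C3 measuring 1.53 Å at the product end of the path. The blind forecast of 2.40 Å for C2-C3 at the transition state came out 0.17 Å too long. The optimised structure has O8-C7 measuring 2.27 Å, and the finished ring has O8-C7 measuring 1.43 Å at the product end of the path. On this second distance, the blind forecast of 2.10 Å for O8-C7 at the transition state came out 0.17 Å too short.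

The next question is how far the bonding itself has come. A word on definitions is needed here: charges are IAO charges and bond orders are Wiberg bond orders in the IAO basis, at B3LYP-D3(BJ)/def2-SVP. By that count, the bond order of C2-C3 at the transition state, 0.30, and that of O8-C7, 0.25, are about the same. Put as progress, the two forming bonds have made 29% of their change in bond order on average at the transition state. As for where the saddle point sits along the path, the blind forecast that the transition state would be early holds: the saddle point is early.

What does it cost to get the two molecules into that shape? The convention for the energies is this: unless something else is named, an energy here is an electronic energy at M06-2X/def2-TZVP on geometries from B3LYP-D3(BJ)/def2-SVP in the gas phase, and a barrier is counted from the separated molecules. Splitting the climb into its parts, the 20.8 kcal/mol of electronic energy to distort partner A, the 7.5 kcal/mol of electronic energy to distort partner B and the electronic interaction energy of -14.2 kcal/mol between them add up to the barrier of 14.1 kcal/mol in electronic energy above the separated molecules at B3LYP-D3(BJ)/def2-SVP in the gas phase. The frontier orbitals give a look at both directions of electron flow: the gap from the HOMO of partner A to the LUMO of partner B at B3LYP-D3(BJ)/def2-SVP, 7.4 eV, and the gap from the HOMO of partner B to the LUMO of partner A at B3LYP-D3(BJ)/def2-SVP, 7.5 eV, are about the same. Across the whole addition the computed change is a reaction energy of -42.7 kcal/mol in electronic energy between the separate, relaxed molecules of the two sides at M06-2X/def2-TZVP//B3LYP-D3(BJ)/def2-SVP in the gas phase. For the height of the climb itself, the calculation finds a barrier in electronic energy above the separated molecules at M06-2X/def2-TZVP//B3LYP-D3(BJ)/def2-SVP in the gas phase that comes to 21.6 kcal/mol. Set against that figure, the blind forecast of 16.0 kcal/mol for the barrier in electronic energy above the separated molecules at M06-2X/def2-TZVP//B3LYP-D3(BJ)/def2-SVP in the gas phase came out 5.6 kcal/mol too low.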